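The ring of atoms in which the bonds change stands at the saddle point of this reaction, `C=[CH:7][C:2](C)(C(N)[CH:8]=[O:3])[OH:4]>>C=[CH:7][CH:8](C(N)[C:2](C)=[O:4])[OH:3]`, and holds six reacting atoms: H4, O4, C2, C7, C8 and O3. The steps of one class all share one pattern of changing bonds between the same elements; in this step a carbon-carbon bond forms, a hydrogen-oxygen bond forms, a carbon-carbon bond breaks, a hydrogen-oxygen bond breaks, a carbon-oxygen single bond becomes a double bond and a carbon-oxygen double bond becomes a single bond; the members are steps that start from one molecule, taken from two public data sets and computed anew. The class takes in which changing bonds share an atom and leaves out all else in a structure; in size the members go up to 10 non-hydrogen atoms. The reactant is an open chain with no ring as drawn. C2 bears four groups: a methyl group, the hydroxyl oxygen O4 with its hydrogen H4, a vinyl group attached through C7, and a carbon that carries an amino group and one hydrogen. That carbon joins C2 to C8, an aldehyde carbon with one hydrogen and a double bond to O3. C7 carries one hydrogen and a double bond to a methylene end. Two bonds break: C2-C7 and O4-H4. Two bonds form: C8-C7 and O3-H4. C2-O4 rises to a double bond and C8-O3 drops to a single bond. The product is a ketone at C2, where O4 is now a carbonyl oxygen beside the methyl group. C8 is now an alcohol carbon: it bears the hydroxyl group O3-H4, the vinyl group through C7 and its one hydrogen. Both barriers count from the minimum at the reactant end of the path, at B3LYP-D3(BJ)/def2-SVP in the gas phase, with geometries and harmonic frequencies of that level; in this class one molecule passes through the saddle point. Vibrations keep half a quantum each even at absolute zero: the zero-point energy; its change on the way to the saddle point goes into the barrier. -2.5 kcal/mol: that is the correction of this step, whose barrier is 54.0 kcal/mol in electronic energy and 51.5 kcal/mol with zero-point energy. 162 of this class's steps give a median correction of -3.3 kcal/mol; their middle four fifths span -4.6 kcal/mol to -2.2 kcal/mol; the step told here lies inside that range. An estimate for a further step of the class: its electronic barrier with 3.3 kcal/mol taken off, give or take 1.3 kcal/mol; at least four counted steps in five bear that out. On this step the rule predicts 50.7 kcal/mol, the calculation finds 51.5 kcal/mol, 0.8 kcal/mol away, inside the margin.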